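What happens in the step `[CH2:4]=[N+:9]=[N-:3].CN(C)[C:2]#[C:1]C>>CN(C)[C:2]1=[C:1](C)[N:3]=[N:9][CH2:4]1`, and what barrier do two calculations give for it? In the alkyne `C[C:1]#[C:2]N(C)C`, C2 carries a dimethylamino group and C1 a methyl group. In diazomethane, `[CH2:4]=[N+:9]=[N-:3]`, C4 is a methylene end bonded to the central N9, which bears the positive formal charge, and the terminal N3 bears the negative one. The step drawn here, read from left to right, is a 1,3-dipolar cycloaddition of a diazo compound to an alkyne. Two bonds form, C4-C2 and N3-C1. C4-N9 drops to a single bond, and C2-C1 passes from triple to double. The product `C[C:1]1=[C:2](N(C)C)[CH2:4][N:9]=[N:3]1` holds a new five-membered ring of C2, C1, N3, N9 and C4, with the dimethylamino group on C2 and the methyl group on C1 at its carbon-carbon double bond. The geometries come from B3LYP-D3(BJ)/def2-SVP; the barriers, electronic energies in the gas phase, count from the complex of the two partners. Between M06-2X/def2-TZVP and ωB97M-V/def2-TZVP this step's barrier moves by -1.4 kcal/mol: from 25.9 kcal/mol to 24.5 kcal/mol. In its class the 54 steps computed alike have a median move of -1.5 kcal/mol; eight of ten are found in the span from -2.1 kcal/mol to -1.1 kcal/mol: this step lies inside that span. What carries over to a next step computed alike is the barrier at M06-2X/def2-TZVP plus the class's median, with an allowance of 0.6 kcal/mol, as an estimate of the barrier at ωB97M-V/def2-TZVP: of the steps counted, eight of ten or more bear that out. By themselves this step's two barriers differ by 1.4 kcal/mol; adding the median gives 24.4 kcal/mol and leaves 0.1 kcal/mol: within the allowance. This step is itself among the 54 steps counted.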